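I start from the ethyl reaction as drawn, `CC/[CH:1]=[N+:5](/C)[CH2-:7].N#CC[C:3]#[CH:4]>>CC[C@@H:1]1[N:5](C)[CH2:7][CH:4]=[C:3]1CC#N`. The nitrogen N5 sits between C1 and C7 and carries a methyl group. C7 is a methylene end with a formal negative charge. C1 carries the ethyl group. The acetyl member puts an acetyl group on C1 in its place, in `[CH2-:7]/[N+:5](C)=[CH:1]\[C:8](C)=O`. The alkyne `[CH:4]#[C:3]CC#N` stays the same in both, with a cyanomethyl group on C3. Two bonds form, C1-C3 and C7-C4, and the drawn product has a five-membered ring. So the group that changes stands right on an atom that gains a bond.

What would that change do? The forecaster reasoned that the acetyl group would spread the negative charge of the ylide onto its oxygen. It reasoned that this would stabilize the separated ylide and lower its filled frontier orbital. It expected C1 to give up that conjugation on the way to the transition state, at a cost in energy. The forecaster thought that an ethyl group would raise the filled orbital and leave the ylide more reactive. The forecaster expected the ethyl member to reach the transition state more easily, and it guessed a size for that margin.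

Now the energies. Unless something else is named, barriers are counted from the separated molecules and given in electronic energy, in the gas phase, at ωB97M-V/def2-TZVP//B3LYP-D3(BJ)/def2-SVP. The blind forecast that the ethyl member would have the lower barrier holds: the barrier in electronic energy above the separated molecules at ωB97M-V/def2-TZVP//B3LYP-D3(BJ)/def2-SVP in the gas phase for the ethyl member, -1.9 kcal/mol, is lower than that for the acetyl member, 2.8 kcal/mol. The blind forecast of 4.0 kcal/mol for the gap by which the ethyl member would lie below the other, both barriers taken in electronic energy above the separated molecules at ωB97M-V/def2-TZVP//B3LYP-D3(BJ)/def2-SVP in the gas phase, came out 0.7 kcal/mol too small, which counts as a hit. Set side by side, the barrier in electronic energy above the separated molecules at ωB97M-V/def2-TZVP//B3LYP-D3(BJ)/def2-SVP in the gas phase of the ethyl member lies 4.7 kcal/mol below that of the acetyl member.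

I turn to the transition states and take one bond at a time. The group sits on C1. I take C1-C3 next. The optimised structures have C1-C3 measuring 2.55 Å at the transition state of the acetyl member, beside C1-C3 measuring 2.52 Å at the transition state of the ethyl member.

Now C7-C4, at the methylene end. C7-C4 at the transition state of the acetyl member, 2.28 Å, is shorter than that bond at the transition state of the ethyl member, 2.53 Å. I compare the two bonds inside each member. For the acetyl member, C1-C3 at the transition state of the acetyl member, 2.55 Å, is longer than C7-C4, 2.28 Å. For the ethyl member, C1-C3 at the transition state of the ethyl member, 2.52 Å, and C7-C4, 2.53 Å, are about the same.

How far have the forming bonds come? By bond order is meant the Wiberg bond order in the IAO basis, at B3LYP-D3(BJ)/def2-SVP. The mean share of their change in bond order that the two forming bonds have made at the transition state of the acetyl member, 23%, is larger than that at the transition state of the ethyl member, 17%. The transition state is early in both members. At the transition state of the ethyl member, C7-C4 and C1-C3 are about equally far along.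

How evenly do they change? The synchronicity at the transition state of the acetyl member, 0.80, is smaller than that at the transition state of the ethyl member, 0.96.

Where does the step end? The reaction energy in electronic energy between the separate, relaxed molecules of the two sides at ωB97M-V/def2-TZVP//B3LYP-D3(BJ)/def2-SVP in the gas phase for the acetyl member, -75.8 kcal/mol, is higher than that for the ethyl member, -90.5 kcal/mol.

Does the C7-C4 distance at the transition state go along with the barrier here?

In this pair the lower barrier in electronic energy above the separated molecules at ωB97M-V/def2-TZVP//B3LYP-D3(BJ)/def2-SVP in the gas phase goes with the longer C7-C4 distance at the transition state.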